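Let us put the step on the board: `CC[C@H]1CN(c2ccc(C(=O)Nc3cn4cc(C)nc4cn3)c(F)c2)CC[N@H+:6]1[C@:10](Oc1ccccc1)(OC(C)(C)C)[O-:3].[nH:11]1cccc[c:4]1=[O:2]>>[OH:3][C@@:10](Oc1ccccc1)(OC(C)(C)C)[N:6]1[C@H](CN(c2ccc(c(F)c2)C(=O)Nc2ncc3n(cc(n3)C)c2)CC1)CC.c1ccc[n:11][c:4]1[OH:2]`.

On seeing the substrate, the forecaster reasoned that a charge-separated adduct in the gas phase would be very poorly stabilised, and that neutralising it should release a great deal of energy. The step is a proton relay via 2-pyridone that turns a zwitterionic tetrahedral adduct into the neutral one.

We should read the drawing with care. In the substrate N6 is a ring nitrogen that carries H6 and a positive charge. N6 is bonded to C10, and C10 carries O3 with a negative charge, along with a phenoxy group and a tert-butoxy group. In the pyridone H11 sits on the ring nitrogen N11, and O2 is doubly bonded to C4, the ring neighbour of N11. On the product side O3 carries the former H11, O2 carries the former H6, and N6 is neutral. Two bonds form, O3-H11 and H6-O2, and two break, N6-H6 and N11-H11.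

The forecaster argued that O3 would be the strongest base present. It reasoned that N6 would be a strong acid toward O2. It concluded that little should be needed to move the protons. The forecaster expected H11 to sit past the centre at the transition state, closer to O3 than to N11. The bond N11-H11 should be clearly stretched beyond its normal length. The new bond O3-H11 was expected to be somewhat longer than a finished one.

Those expectations stay on the left of the board, and we turn to the calculation. The origin of both energies and geometries is OrbMol v2, which is a neural network potential. On the energies, the scale is gas-phase electronic energy, from the reactant-side minimum; in that minimum the molecules lie together as one complex.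

How high is this step? The calculation arrives at a barrier that comes to 7.0 kcal/mol. The blind forecast of 3.0 kcal/mol for the barrier proved 4.0 kcal/mol too low. Next on the board comes a reaction energy that comes to 1.7 kcal/mol between the path's two minima, the products staying together as one complex. At this level and between these minima the step is slightly uphill, so the guess that it would release a great deal of energy did not hold. One arrangement and conformer of the partners was followed, and a lower one is not ruled out.

Now we look at the bonds themselves, and we need one term for that: the Wiberg bond orders are those of GFN2-xTB.

We begin with the proton H6. The reactant shows N6-H6 at 1.04 Å at the path's start, and the saddle point shows N6-H6 of length 1.20 Å at the saddle point. On the receiving atom, the saddle point has H6-O2 of length 1.32 Å at the transition state, and the product has H6-O2 of length 1.00 Å at the path's end. The two bonds around this proton carry a bond order of 0.55 for N6-H6 at the transition state and a bond order of 0.33 for H6-O2. Two bonds between heavy atoms belong in the same picture, with a bond order of 1.08 for C10-O3 and a bond order of 1.29 for O2-C4.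

The other proton is H11, which sits on N11 in the reactant and on O3 in the product. We take the oxygen side, where the saddle point has a bond order of 0.66 for O3-H11 at the saddle point. The product has O3-H11 at 1.00 Å at the product end, and the saddle point has O3-H11 of length 1.05 Å at the transition state. The guess of 1.15 Å for O3-H11 proved 0.10 Å too long.

On the nitrogen side we write down a bond order of 0.19 for N11-H11. The reactant shows N11-H11 measuring 1.04 Å at the reactant end of the path, and the saddle point shows N11-H11 measuring 1.53 Å in the transition state. The guess of 1.35 Å for N11-H11 turned out 0.18 Å too short. The potential aims to copy ωB97M-V in def2-TZVPD. The energy of the saddle point was lowered by three tenths of a kcal/mol, to agree with DFT on related steps. Zero-point energy is not part of the electronic energies, while a hydrogen moves in this step.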